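Look at what sits around the reacting atoms in this reaction: `C[C:6](/[CH:1]=[C:7](/c1ccc(C#N)cc1)[CH:5]=[CH2:4])=[C:2]=O>>C[C:6]1=[CH:1][C:7](c2ccc(C#N)cc2)=[CH:5][CH2:4][C:2]1=O`. As drawn, from left to right, this step is a six-electron ring closure of a dienylketene to a cyclohexa-2,4-dienone.

Start at the ketene end of the reactant. What do you find on C2? An oxygen, joined by a double bond, and C6, joined by a second double bond, so C2 is the middle carbon of the ketene. C6 carries a methyl group and is linked to C1. C1 bears one hydrogen and is double-bonded to C7. And C7? That atom carries an aryl group, a benzene ring with a cyano group para to the point of attachment, and it is also linked to C5. C5 bears one hydrogen and has a double bond to C4, and C4 is the methylene end of the chain. Read along the chain and you have six carbons in a row, C2, C6, C1, C7, C5 and C4, with double and single links in turn.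

Which bonds change? The two ends of that row join: C2-C4 forms, and it is the one new bond. As drawn, nothing breaks. The other five bonds of the row change their order. C2-C6 drops to a single bond. C1-C7 drops to a single bond. C5-C4 drops to a single bond. C6-C1 rises to a double bond. C7-C5 rises to a double bond.

What is new in the product? A six-membered carbon ring, in which C2 is a ketone carbon bearing the oxygen and C4 is a ring methylene bonded to it.

In this class one molecule passes through the saddle point; level, geometries and harmonic frequencies: B3LYP-D3(BJ)/def2-SVP; an ideal gas, 298.15 K, 1 atm; barriers count from the minimum at the reactant end of the path. A Gibbs free energy of activation adds to the electronic barrier the changes in zero-point energy, thermal enthalpy and, times minus the temperature, entropy. This reaction's barrier: 6.4 kcal/mol in electronic energy, 7.2 kcal/mol in free energy; the correction is +0.8 kcal/mol. The entropy term alone comes to +1.7 kcal/mol: a single molecule keeps its translation and nearly all its rotation on the way to the saddle point. Four in five of 53 counted reactions of the class show a correction from +0.6 kcal/mol to +1.2 kcal/mol, median +1.0 kcal/mol; here it lies inside that range. A margin of 0.4 kcal/mol around the electronic barrier plus 1.0 kcal/mol took in at least four in five of these reactions: keep it for a further reaction. Here: 7.4 kcal/mol by the sum, 7.2 kcal/mol by the calculation: 0.2 kcal/mol apart, inside the margin.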